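One bond has to be made and one broken in `C/[N:1]=[CH:6]/[CH:8]=[C:7](/c1cccc(F)c1)[O:4][C:9](C)=O>>C[N:1](/[CH:6]=[CH:8]\[C:7](c1cccc(F)c1)=[O:4])[C:9](C)=O`: N1-C9 forms and O4-C9 breaks. What does that do to the atoms in between? Take the reactant. C9, the carbonyl carbon of the acetyl group, is attached to O4. O4 is bound to C7, which also carries the fluorophenyl ring. C7 is double-bonded to C8, C8 is joined to C6, and C6 is double-bonded to N1, which carries a methyl group. Count along that chain from O4 to N1 and you have five atoms.

And the product? There N1 holds three carbons: the methyl carbon, C6 and C9. N1-C6 drops to a single bond, and C6-C8 rises to a double bond. At the other end, C8-C7 drops to a single bond, and C7-O4 rises to a double bond, which gives a carbonyl group beside the ring.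

The step drawn here, read from left to right, is a 1,5-shift of an acyl group from oxygen to nitrogen.

Now, what can you ask of this step? How high is the barrier between the two sides? What is the reaction energy? And how far do these numbers differ from level to level? The saddle point and the minima on both sides were optimised at B3LYP-D3(BJ)/def2-SVP, in gas phase; every other level here is a single point on those structures.

Barriers are counted from the reactant at its lowest located minimum; unless something else is named they are given in electronic energy, in the gas phase, at B3LYP-D3(BJ)/def2-SVP. For this step the calculation gives a barrier in electronic energy above the reactant at its lowest located minimum at B3LYP-D3(BJ)/def2-SVP in the gas phase that comes to 7.5 kcal/mol. The two sides are linked by a reaction energy of -12.4 kcal/mol in electronic energy between the separate, relaxed molecules of the two sides at B3LYP-D3(BJ)/def2-SVP in the gas phase.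

Which level comes next? With a change of basis set you get a barrier in electronic energy above the reactant at its lowest located minimum at B3LYP-D3(BJ)/def2-TZVP//B3LYP-D3(BJ)/def2-SVP in the gas phase that comes to 9.9 kcal/mol. Set against B3LYP-D3(BJ)/def2-SVP, B3LYP-D3(BJ)/def2-TZVP//B3LYP-D3(BJ)/def2-SVP raises the barrier, counted from the reactant at its lowest located minimum, by 2.4 kcal/mol, both in electronic energy in the gas phase. For the two sides, the single points yield a reaction energy of -10.2 kcal/mol in electronic energy between the separate, relaxed molecules of the two sides at B3LYP-D3(BJ)/def2-TZVP//B3LYP-D3(BJ)/def2-SVP in the gas phase.

Last, with another functional and another basis set on the same optimised structures, the calculation arrives at a barrier in electronic energy above the reactant at its lowest located minimum at M06-2X/6-31G(d)//B3LYP-D3(BJ)/def2-SVP in the gas phase that comes to 10.5 kcal/mol. Set against B3LYP-D3(BJ)/def2-SVP, M06-2X/6-31G(d)//B3LYP-D3(BJ)/def2-SVP raises the barrier, counted from the reactant at its lowest located minimum, by 3.0 kcal/mol, both in electronic energy in the gas phase. The two sides at this point stand at a reaction energy of -9.5 kcal/mol in electronic energy between the separate, relaxed molecules of the two sides at M06-2X/6-31G(d)//B3LYP-D3(BJ)/def2-SVP in the gas phase.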